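In the reactant of `C[Si](C)(C)[C:8]1=[C:2](C(F)(F)F)[O:3][C:4](=[O:7])[C:5]1=O>>C[Si](C)(C)[C:8]([C:2](C(F)(F)F)=[O:3])=[C:5]=O.[C-:4]#[O+:7]`, a trimethylsilyl group sits on C8 and a trifluoromethyl group on C2, the two carbons of the ring's double bond. The step drawn here, read from left to right, is a loss of carbon monoxide from a furan-2,3-dione to an alpha-oxoketene. The reactant, `C[Si](C)(C)[C:8]1=[C:2](C(F)(F)F)[O:3][C:4](=[O:7])[C:5]1=O`, is a five-membered ring of C8, C2, O3, C4 and C5. O3 is the ring oxygen, bonded to C2 and C4. C4 carries O7 as a carbonyl group, and the adjacent C5 carries a second carbonyl oxygen and is bonded to C8. Two bonds break, O3-C4 and C4-C5, and both end at C4. C4 and O7 leave as `[C-:4]#[O+:7]`, in which the C4-O7 bond is drawn triple, with a formal negative charge on C4 and a formal positive charge on O7. The other product, `C[Si](C)(C)[C:8](=[C:5]=O)[C:2](=[O:3])C(F)(F)F`, is an open chain. O3-C2 rises to a double bond, which gives a ketone carbonyl group at C2. C5-C8 rises to a double bond, and C5 then has two double bonds, one to C8 and one to its oxygen. C8-C2 drops to a single bond. Neither product contains a ring. Every structure stays as optimised in the gas phase; a solvent model changes the energy alone; all barriers rest on electronic energies from B3LYP-D3(BJ)/def2-SVP; a barrier is counted from the reactant at its lowest located minimum. From a conductor-like polarizable continuum model of acetonitrile to the SMD (solvation model based on density) continuum model of acetonitrile this step's barrier goes from 27.9 kcal/mol to 28.7 kcal/mol; the shift with the change of model is +0.8 kcal/mol. Taking the 368 counted steps of the class together, eight of ten shifts lie from +0.9 kcal/mol to +1.5 kcal/mol, around a median of +1.2 kcal/mol; this step belongs to those counted and lies below that span. For a further step that belongs to this class, the barrier in the conductor-like model of acetonitrile plus 1.2 kcal/mol serves as the estimate of the one in the SMD model of acetonitrile, the margin being 0.3 kcal/mol, the farthest that the span runs from its median; the margin tells how well the one model's barrier can stand in for the other's, nothing on either model's accuracy. On the present step 27.9 kcal/mol plus 1.2 kcal/mol comes out at 29.1 kcal/mol, while the SMD model of acetonitrile gives 28.7 kcal/mol; the gap, 0.4 kcal/mol, lies outside the margin; without the 1.2 kcal/mol of the rule the gap is 0.8 kcal/mol.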